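Let us put the step on the board: `[c:6]1n(C)c(cc(c1OC[CH:3]=[CH2:9])=O)C(Nc1cnccc1)=O>>c12[c:6](n(C)c(cc1=O)C(Nc1cnccc1)=O)[CH2:9][CH:3]CO2`. One bond has to be made, C9-C6, and nothing is drawn as breaking. C9-C3 becomes single. The drawing shows an attack of an aryl radical on an allyl group that closes a six-membered ring.

What do we have on the reacting atoms? C6 is the ring carbon with the unpaired electron, bonded to the ring nitrogen that carries the methyl group and to the ring carbon that carries the allyl oxygen. The amide group stands on the other carbon next to that nitrogen. C9 is the terminal methylene of the allyl group, and C3 is its neighbour. C3 is joined to the methylene on the oxygen. Reading across to the product, the new ring runs through C6, C9, C3, that methylene, the oxygen and the ring carbon that carries it. The unpaired electron drawn on C6 in the reactant is drawn on C3 in the product.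

Now we go to the transition state. How far apart are C9 and C6 there, and how long is the allyl double bond, compared with the reactant? We write down C9-C3 measuring 1.32 Å at the path's start for reference. The optimised saddle point shows C9-C6 of length 2.33 Å at the saddle point, alongside C9-C3 measuring 1.34 Å in the transition structure. What do the same two bonds look like in the closed ring? There we read C9-C6 measuring 1.51 Å at the path's end and C9-C3 measuring 1.48 Å at the path's end.

How high does the barrier lie, and where does the step finish? For that we need energies, and barriers start from the minimum on the reactant side, in gas-phase free energy (Grimme's treatment of low modes, at 298 K and 1 atm). The neural network potential OrbMol v2 supplied both energies and geometries. Closing this ring comes with a barrier of 6.9 kcal/mol. For the step as a whole, the computation returns a reaction energy of -34.9 kcal/mol, from start to end of the path. The path started from one initial conformer. The potential imitates ωB97M-V/def2-TZVPD.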